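`C[C@H:1]([C:4]#[CH:9])[CH2:5][C:2]#[N:6]`

Student: How high is the barrier of this rearrangement, and how does the number depend on the level at which it is evaluated?

Tutor: Begin with the ring in which the bonds change. At the saddle point the reacting atoms C1, C5, C2, N6, C4 and C9 form a ring of six atoms. The reactant `C[C@H:1]([C:4]#[CH:9])[CH2:5][C:2]#[N:6]` carries an ethynyl group, C4 and C9, on the stereocentre C1, and on the same carbon a methylene, C5, that leads to the cyano group, C2 and N6. The product is `C[C@@H:1]1[CH:9]=[C:4]1[N:6]=[C:2]=[CH2:5]`. Reading one structure against the other gives the changes. C1-C9 forms and N6-C4 forms. C1-C5 breaks. C5-C2 rises to a double bond, while the triple bonds C2-N6 and C4-C9 are each drawn as double bonds in the product. In the product C1, C4 and C9 make up a ring of three carbons, and N6 links it to a chain of two cumulated double bonds that ends in C5.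

The saddle point and the minima on both sides of it were optimised at B3LYP-D3(BJ)/def2-SVP; each further level is a single point on those structures. What does each level give for the climb? And for the energy of the whole step?

A convention comes before any energy: what follows is electronic energy at B3LYP-D3(BJ)/def2-SVP in the gas phase wherever nothing else is named, with each barrier counted from the minimum at the reactant end of the path. As for the barriers, with the saddle point and the minima on both sides kept as optimised at B3LYP-D3(BJ)/def2-SVP, the barrier in electronic energy above the minimum at the reactant end of the path in the gas phase comes to 90.0 kcal/mol at B3LYP-D3(BJ)/def2-SVP, 91.2 kcal/mol at B3LYP/def2-SVP, 99.1 kcal/mol at M06-2X/def2-TZVP and 99.6 kcal/mol at ωB97M-V/def2-TZVP.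

Now the energy of the step. The geometry's own level yields a reaction energy in electronic energy between the minima at the two ends of the path at B3LYP-D3(BJ)/def2-SVP in the gas phase that comes to 37.6 kcal/mol. With the dispersion term left out, the calculation finds a reaction energy in electronic energy between the minima at the two ends of the path at B3LYP/def2-SVP//B3LYP-D3(BJ)/def2-SVP in the gas phase that comes to 36.2 kcal/mol. Next comes a reaction energy in electronic energy between the minima at the two ends of the path at M06-2X/def2-TZVP//B3LYP-D3(BJ)/def2-SVP in the gas phase that comes to 42.8 kcal/mol. The fourth value is a reaction energy in electronic energy between the minima at the two ends of the path at ωB97M-V/def2-TZVP//B3LYP-D3(BJ)/def2-SVP in the gas phase that comes to 45.3 kcal/mol.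

Then the shifts against the geometry's own level, in the same order. For the dispersion term, at B3LYP-D3(BJ)/def2-SVP, in electronic energy, the D3(BJ) dispersion term lowers the barrier, counted from the minimum at the reactant end of the path, by 1.2 kcal/mol. Going from B3LYP-D3(BJ)/def2-SVP to M06-2X/def2-TZVP//B3LYP-D3(BJ)/def2-SVP, in electronic energy in the gas phase, raises the barrier, counted from the minimum at the reactant end of the path, by 9.1 kcal/mol. Going from B3LYP-D3(BJ)/def2-SVP to ωB97M-V/def2-TZVP//B3LYP-D3(BJ)/def2-SVP, in electronic energy in the gas phase, raises the barrier, counted from the minimum at the reactant end of the path, by 9.6 kcal/mol.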